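Start with the groups on and next to the reacting atoms, as drawn in `C[CH:2]=[O:4].C/[CH:8]=[CH:5]/N>>C[CH:2]1[O:4][CH:8](C)[CH:5]1N`: C2 carries a methyl group and a hydrogen, C8 carries a methyl group, C5 carries an amino group, and O4 carries nothing beyond its double bond to C2. The steps classed with this one are steps that start from two molecules, taken from a public data set and computed anew; they share one pattern of bonds with it: a carbon-carbon bond forms, a carbon-oxygen bond forms, a carbon-carbon double bond becomes a single bond and a carbon-oxygen double bond becomes a single bond. The sorting looks at the changing bonds and at which of them share an atom, at nothing beyond in the molecules; the members hold up to 10 non-hydrogen atoms. What are you looking at, then? On the left stands acetaldehyde, a small aldehyde of two carbons, with C2 as the carbonyl carbon and O4 as the carbonyl oxygen. Its partner is an enamine of three carbons, drawn as the E isomer, with the double bond between C5 and C8. Now look at the ends of each double bond: the aldehyde offers C2 and O4, the enamine offers C5 and C8. Which ends pair up? C2 pairs with C5, and C2-C5 forms. O4 pairs with C8, and O4-C8 forms. What happens to the two double bonds you started with? C2-O4 drops to a single bond, and C5-C8 drops to a single bond. How do the atoms lie at the saddle point? C2, C5, C8 and O4 make up a ring of four atoms there. And what do you get at the end? You get an oxetane, a saturated ring of four atoms with one oxygen. In it, O4 now bears both C2 and C8, and C5 now bears both of them along with its amino group. On geometries from B3LYP-D3(BJ)/def2-SVP throughout: electronic energies in the gas phase, with barriers from the separated molecules. This step's barrier reads 58.0 kcal/mol at M06-2X/def2-TZVP and 56.1 kcal/mol at ωB97M-V/def2-TZVP, a move by -1.9 kcal/mol. In its class, 193 steps computed alike, the same change comes to -1.5 kcal/mol in the median and to between -2.3 kcal/mol and -0.9 kcal/mol in eight of ten: this step lies inside that span. With the median of the class added, the barrier at M06-2X/def2-TZVP met the one at ωB97M-V/def2-TZVP within 0.8 kcal/mol in eight of ten or more of the counted steps; the same sum and allowance serve for a next step computed alike. This step's own barriers, 58.0 kcal/mol at M06-2X/def2-TZVP and 56.1 kcal/mol at ωB97M-V/def2-TZVP, differ by 1.9 kcal/mol; the class's median added gives a sum of 56.5 kcal/mol, 0.4 kcal/mol away: within the allowance. This step is itself among the 193 steps counted.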